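`C[C:2](C)=[N+:4]=[N-:8].C[C:3](C)=[CH:1]C1CC1`

Look at the ring of five reacting atoms at the saddle point: C2, N4, N8, C3 and C1. Here is the step as drawn: `C[C:2](C)=[N+:4]=[N-:8].C[C:3](C)=[CH:1]C1CC1>>C[C:2]1(C)[N:4]=[N:8][C:3](C)(C)[C@H:1]1C1CC1`. As drawn, from left to right, this step is a 1,3-dipolar cycloaddition of a diazo compound to an alkene.

Now read the structures. In the diazo compound, C2 carries two methyl groups, N4 stands in the middle of the chain and N8 at its end. In the alkene, C3 carries two methyl groups, and C1 carries a hydrogen and a cyclopropyl ring. Which bonds must change? C2-C1 and N8-C3 are the two new bonds. C1-C3 drops to a single bond, and so does C2-N4.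

The saddle point and the minima on both sides were optimised at B3LYP-D3(BJ)/def2-SVP, and every other level here is a single point on those structures. So what is open? How far does each of the other levels stand from the geometry's own level, and how high is the barrier at each? One convention comes before any energy: unless something else is named, barriers are counted from the separated molecules and given in electronic energy, in the gas phase, at B3LYP-D3(BJ)/def2-SVP.

Take the shifts before the barriers. What happens if you keep the functional and change the basis set? With B3LYP-D3(BJ)/def2-SVP as the reference, B3LYP-D3(BJ)/6-31G(d)//B3LYP-D3(BJ)/def2-SVP moves the barrier, counted from the separated molecules, by no more than 0.7 kcal/mol, in electronic energy in the gas phase: the two values count as about the same. And if you keep the basis set and change the functional? From B3LYP-D3(BJ)/def2-SVP to PBE0-D3(BJ)/def2-SVP//B3LYP-D3(BJ)/def2-SVP the barrier, counted from the separated molecules, moves by 0.0 kcal/mol: the two values count as about the same; both barriers are in electronic energy in the gas phase. What about a level where both functional and basis set differ? With B3LYP-D3(BJ)/def2-SVP as the reference, ωB97X-D/6-311+G(d,p)//B3LYP-D3(BJ)/def2-SVP gives a barrier, counted from the separated molecules, that is 2.8 kcal/mol higher, in electronic energy in the gas phase.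

Now for the barriers themselves, in the same order. How high does the step stand at the geometry's own level? The calculation finds a barrier of 11.8 kcal/mol above the separated molecules, in electronic energy at B3LYP-D3(BJ)/def2-SVP in the gas phase. Next comes a barrier of 11.1 kcal/mol above the separated molecules, in electronic energy at B3LYP-D3(BJ)/6-31G(d)//B3LYP-D3(BJ)/def2-SVP in the gas phase. After that you meet a barrier of 11.8 kcal/mol above the separated molecules, in electronic energy at PBE0-D3(BJ)/def2-SVP//B3LYP-D3(BJ)/def2-SVP in the gas phase. The final entry is a barrier of 14.6 kcal/mol above the separated molecules, in electronic energy at ωB97X-D/6-311+G(d,p)//B3LYP-D3(BJ)/def2-SVP in the gas phase.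

And the two sides of the step, where do they lie relative to each other? You start again from the geometry's own level, with a -34.8 kcal/mol reaction energy between the separate, relaxed molecules of the two sides, in electronic energy at B3LYP-D3(BJ)/def2-SVP in the gas phase. Next comes a -37.4 kcal/mol reaction energy between the separate, relaxed molecules of the two sides, in electronic energy at B3LYP-D3(BJ)/6-31G(d)//B3LYP-D3(BJ)/def2-SVP in the gas phase. After that you meet a -42.4 kcal/mol reaction energy between the separate, relaxed molecules of the two sides, in electronic energy at PBE0-D3(BJ)/def2-SVP//B3LYP-D3(BJ)/def2-SVP in the gas phase. The final entry is a -43.6 kcal/mol reaction energy between the separate, relaxed molecules of the two sides, in electronic energy at ωB97X-D/6-311+G(d,p)//B3LYP-D3(BJ)/def2-SVP in the gas phase.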